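`CC(C)C/[C:3](=[CH:9]/[O:7][C:6](C)=O)[C:8](C)=[O:5]>>CC(C)C/[C:3]([CH:9]=[O:7])=[C:8](\C)[O:5][C:6](C)=O`

`C[C:6](=O)[O:7]/[CH:9]=[C:3](/C1CCCC1)[C:8](C)=[O:5]>>C[C:6](=O)[O:5]/[C:8](C)=[C:3](/C1CCCC1)[CH:9]=[O:7]`

As drawn, from left to right, either reaction is a 1,5-shift of an acyl group between the two oxygens of an enol ester of a 1,3-dicarbonyl compound.

The one change between the two structures is the group on C3: an isobutyl group in the isobutyl member, joined through its methylene carbon, and a cyclopentyl ring in the cyclopentyl member, joined through a ring carbon. Everything else is drawn alike. Each starting molecule has a carbon-carbon double bond between C3 and C9, and C9 carries one hydrogen. C9 also carries O7, and O7 carries the acetyl carbon C6, which makes an enol acetate. C3 also carries C8, a ketone carbon with a methyl group and the oxygen O5. In both reactions O5-C6 forms and O7-C6 breaks. The acetyl group passes from O7 to O5. The chain between the two oxygens rearranges with it: C3-C9 drops to a single bond, C8-C3 rises to a double bond, C9-O7 rises to a double bond, and O5-C8 drops to a single bond. The changed group stands on neither end of the bond that forms or the bond that breaks: C3 lies two bonds from O5 and two from O7, at the middle of that chain. Each product is an enol acetate at C8 with an aldehyde at C9, and C3 still carries the isobutyl or the cyclopentyl group.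

The zero of both barriers is the reactant at its lowest located minimum; the barriers are given in electronic energy, all of them at B3LYP-D3(BJ)/def2-SVP; each structure is the one optimised in the gas phase, with the solvent model added by a single-point calculation; gaps of 1.0 kcal/mol or less are left uncalled.

The isobutyl member's barrier stands at 16.6 kcal/mol and the cyclopentyl member's at 18.6 kcal/mol in the gas phase: the isobutyl member has the lower barrier, by 2.0 kcal/mol.

In a conductor-like polarizable continuum model of toluene the barrier is 16.9 kcal/mol for the isobutyl member and 18.5 kcal/mol for the cyclopentyl member: the isobutyl member has the lower barrier, by 1.6 kcal/mol.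

Between the gas phase and the conductor-like model of toluene the two barriers move by +0.3 kcal/mol (the isobutyl member) and -0.1 kcal/mol (the cyclopentyl member); the cyclopentyl member's barrier less the isobutyl member's makes a gap of +2.0 kcal/mol before the change and of +1.6 kcal/mol after, a move of 0.4 kcal/mol.

For the 311 pairs counted in this class, which 235 reactions make up, by size, the median move is 0.3 kcal/mol for a barrier and 0.2 kcal/mol for a gap, and eight gaps of ten move by 0.5 kcal/mol or less; 175 of the pairs have a gap that is called in the gas phase: in the conductor-like model of toluene the order is kept in 158 of these, turned round in none and too close to call in 17; the count takes in this pair too.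

Where a further pair of the class comes in, the gap in the conductor-like model of toluene is usually found within 0.5 kcal/mol of the gap in the gas phase; against a gap's 0.2 kcal/mol, a barrier's own median move is 0.3 kcal/mol: more, but not twice as much; these numbers are on the change of medium alone, not on how true the continuum model is.

For this pair the gap's move is 0.4 kcal/mol: within the 0.5 kcal/mol that covers eight cases of ten; the order of the two holds, with the isobutyl member the lower in the gas phase as in the conductor-like model of toluene.

How often such an estimate holds was counted on some computed cases of the class; for further cases it may hold less often.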